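Let us write the whole thing up on the board: `COC[N:5]=[N+:1]=[N-:6].Fc1ccccc1[C:8]#[CH:2]>>COC[n:5]1[n:1][n:6][c:8](-c2ccccc2F)[cH:2]1`. We start on the left with the azide. Its three nitrogens stand in a row: N5, N1, N6. N5 is the one that carries a substituent, a methoxymethyl group, joined through its methylene carbon. N1, in the middle, bears the formal positive charge, and N6, at the free end, bears the formal negative charge. Now the alkyne. C2 is its terminal carbon and carries a hydrogen. C8 is the inner carbon and carries the aryl ring, and that ring has a fluorine on the position next to the carbon bound to C8. C2-C8 is drawn as a triple bond on the left and as a ring bond on the right.

To the right of the arrow we find a five-membered ring of three nitrogens and two carbons. Going round it we read N5, N1, N6, C8, C2, and back to N5. Reading the labels across the arrow, two bonds form: N5-C2 and N6-C8. The methoxymethyl group stays on N5, the hydrogen on C2 and the aryl ring on C8.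

The step drawn here, read from left to right, is a 1,3-dipolar cycloaddition of an azide to an alkyne.

Three things are open for us: where the two new bonds stand on the climb, where the transition state lies, and how high it stands. We need to agree on terms for the numbers. Throughout, unless something else is named, an energy here is an electronic energy at B3LYP-D3(BJ)/def2-SVP in the gas phase, and a barrier is counted from the complex of the two partners. Likewise, by bond order is meant the Wiberg bond order in the IAO basis, by charge the IAO charge.

Where do N5-C2 and N6-C8 stand on the climb?

24% of the way along the stretch of the path in which the bonds change the electronic energy at B3LYP-D3(BJ)/def2-SVP in the gas phase lies 19.4 kcal/mol above the complex of the two partners; N5-C2 measures 2.14 Å (bond order 0.26), N6-C8 measures 2.38 Å (0.19).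

And where does the transition state lie?

The transition state comes at 30% of the stretch of the path in which the bonds change.

How high does it stand? The calculation gives a barrier of 19.9 kcal/mol at B3LYP-D3(BJ)/def2-SVP in the gas phase, in electronic energy, above the complex of the two partners. Beside it we write a barrier of 23.9 kcal/mol at ωB97M-V/def2-TZVP//B3LYP-D3(BJ)/def2-SVP in the gas phase, in electronic energy, above the complex of the two partners.

Is this transition state early or late?

Early or late is judged here by the bond orders: on average the two forming bonds have come 23% of their way at the transition state (early under 40%, late over 60%), which makes it early; the place on the way, in per cent of the stretch, is a second measure. Along the path the bonds change in one stage.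

We go back to the atoms N5 and C2, and to N6 and C8.

99% of the way along the stretch of the path in which the bonds change the electronic energy at B3LYP-D3(BJ)/def2-SVP in the gas phase lies 49.0 kcal/mol below the complex of the two partners; N5-C2 measures 1.41 Å (bond order 1.20), N6-C8 measures 1.44 Å (1.21).

Then, from the point at 99% of that stretch the energy has 20.5 kcal/mol yet to fall to the minimum at the product end of the path. For the step as a whole the calculation finds a -69.5 kcal/mol reaction energy at B3LYP-D3(BJ)/def2-SVP in the gas phase, in electronic energy, between the minima at the two ends of the path.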